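`C[C@:6]12C[C@H](C(F)(F)F)[C@H:2]([N:1]=[N:7]1)[N:3]=[N:4]2`

Which bonds are lost in this step, which change their order, and what sits at its reacting atoms? C6 carries a methyl group, C2 carries one hydrogen, and the ring carbon bonded to C2 carries the trifluoromethyl group, in the reaction `C[C@:6]12C[C@H](C(F)(F)F)[C@H:2]([N:1]=[N:7]1)[N:3]=[N:4]2>>C[C:6]1=[N:7][N:1]=[CH:2][C@@H](C(F)(F)F)C1.[N:3]#[N:4]`. As drawn, from left to right, this step is a retro-Diels-Alder loss of dinitrogen from the bicyclic adduct of an azine and an alkene. The reactant, `C[C@:6]12C[C@H](C(F)(F)F)[C@H:2]([N:1]=[N:7]1)[N:3]=[N:4]2`, is a bicycle with C6 and C2 as its bridgeheads. Three bridges of two atoms each join them: N1 and N7, drawn with a double bond between them; N3 and N4, also drawn with a double bond; and a carbon bridge, in which a methylene bonded to C6 is joined to the carbon bearing the trifluoromethyl group. The product side holds two molecules. One is `C[C:6]1=[N:7][N:1]=[CH:2][C@@H](C(F)(F)F)C1`, a six-membered ring with two adjacent nitrogens. The other is `[N:3]#[N:4]`, dinitrogen, made of N3 and N4. C6-N4 breaks and N3-C2 breaks. Neither product holds a bond between atoms that were unbonded in the reactant. C6-N7 rises to a double bond, C2-N1 rises to a double bond, N4-N3 rises to a triple bond, and N1-N7 drops to a single bond. By reaction energy is meant the difference between the separate, relaxed molecules of the two sides; electronic energies in the gas phase are used throughout; the geometries come from B3LYP-D3(BJ)/def2-SVP and stay the same at both levels. This step's reaction energy reads -34.1 kcal/mol at B3LYP-D3(BJ)/def2-SVP and -37.4 kcal/mol at ωB97M-V/def2-TZVP: a shift of -3.3 kcal/mol. Among the 538 steps counted for this class, the shift has its median at -3.1 kcal/mol; -3.6 kcal/mol to -2.4 kcal/mol holds eight of ten; this step is among those counted and lies inside that span. Given a further step of the class, take 3.1 kcal/mol off its reaction energy at B3LYP-D3(BJ)/def2-SVP to estimate the one at ωB97M-V/def2-TZVP, with a margin of 0.7 kcal/mol (how far the span above reaches from its median); it is the shift's spread that the margin measures: how near either level comes to the true value is another matter. For this step the rule yields -34.1 kcal/mol less 3.1 kcal/mol, that is -37.2 kcal/mol, where ωB97M-V/def2-TZVP gives -37.4 kcal/mol, a gap of 0.2 kcal/mol, inside the margin.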